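The ethyl member: `CC[C:1]#[N+:2][O-:8].C[C:9]#[C:3]Br>>CC[c:1]1[n:2][o:8][c:3](Br)[c:9]1C`. The 2-chlorophenyl member: `Clc1ccccc1[C:1]#[N+:2][O-:8].C[C:9]#[C:3]Br>>C[c:9]1[c:1](-c2ccccc2Cl)[n:2][o:8][c:3]1Br`.

One class holds both reactions shown: taken from left to right as drawn, either one is a 1,3-dipolar cycloaddition of a nitrile oxide to an alkyne.

One change separates the two: the group on C1 is ethyl in the ethyl member and 2-chlorophenyl in the 2-chlorophenyl member. Left-hand side, both members: two separate molecules, a nitrile oxide with the chain C1, N2, O8, and an alkyne, bromopropyne, with its triple bond between C9 and C3, methyl on C9 and bromine on C3. Right-hand side: one molecule, an isoxazole, whose five-membered ring runs C1, N2, O8, C3, C9. Two bonds form, and they are what joins the two molecules: C1-C9 and O8-C3. No bond breaks outright. What is gone is the triple bond C1-N2, the triple bond C9-C3, each now a bond of the ring, and the formal charges on N2 and O8. The changed group stands directly on C1, one of the atoms whose bonds change, on both sides: on the carbon end of the nitrile oxide at left, on the ring carbon between N2 and C9 at right. In the 2-chlorophenyl member the chlorine lies further off, on the phenyl carbon next to the one bonded to C1.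

Reactants and products keep their gas-phase structures, and the solvent model is applied to these in a single-point calculation; the four reaction energies are electronic energies, computed at B3LYP-D3(BJ)/def2-SVP; for both members the reaction energy is taken between the separate, relaxed molecules of the two sides, right-hand side less left-hand side; lower means more negative or less positive, and a lower member is named only where the two differ by more than 1.0 kcal/mol. For the reaction energy in the gas phase the calculation returns -81.5 kcal/mol for the ethyl member and -79.7 kcal/mol for the 2-chlorophenyl member; the ethyl member's reaction energy is the lower of the two, by 1.8 kcal/mol. The reaction energies in a conductor-like polarizable continuum model of acetonitrile are -79.0 kcal/mol (the ethyl member) and -77.9 kcal/mol (the 2-chlorophenyl member); the ethyl member's reaction energy is the lower of the two, by 1.1 kcal/mol. The difference, the 2-chlorophenyl member's reaction energy less the ethyl member's, is itself a reaction energy: that of a formal exchange, the 2-chlorophenyl member's reaction run forwards and the ethyl member's run backwards. Putting the conductor-like model of acetonitrile in place of the gas phase shifts the ethyl member's reaction energy by +2.5 kcal/mol and the 2-chlorophenyl member's by +1.8 kcal/mol: the difference goes from +1.8 kcal/mol to +1.1 kcal/mol, a change of 0.7 kcal/mol. For 245 counted pairs from 172 reactions of the class, 0.4 kcal/mol is the median size of a difference's change, 2.1 kcal/mol that of a reaction energy's shift; in eight pairs out of ten the change is 0.9 kcal/mol or less; of 156 pairs with a lower member in the gas phase, that member is still the lower in the conductor-like model of acetonitrile in 139, the other one in none, and the call is too close in 17; the pairs counted for the class include this pair. In the case of one more pair from this class, take the difference as it stands in the gas phase and use that value in the conductor-like model of acetonitrile: eight pairs out of ten stay within 0.9 kcal/mol; of the 156 ranked pairs the ranking survives in 139; a difference changes by 0.4 kcal/mol in the median, a reaction energy on its own shifts by 2.1 kcal/mol: at least twice as much; the accuracy of the continuum model is not what these counts test. This pair's own difference changes by 0.7 kcal/mol between the two settings, within the rule's 0.9 kcal/mol; the ranking is the same both times: the ethyl member lies lower in the gas phase and in the conductor-like model of acetonitrile.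

How often such an estimate holds was counted on some computed cases of the class; for further cases it may hold less often.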